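Which bonds have to be made and broken in `CCC[CH2:5][OH:6].Fc1ccccc1[N:4]=[CH2:1]>>CCC[CH:5]=[O:6].Fc1ccccc1[NH:4][CH3:1]`? H5-C1 and H6-N4 form, while H5-C5 and O6-H6 break. So look at where each hydrogen goes, class: H6 travels from O6 to N4, and H5 travels from C5 to C1. What becomes of the heavy atoms? C5-O6 rises to a double bond, which gives you `CCC[CH:5]=[O:6]`. C1-N4 drops to a single bond, which gives you `[CH3:1][NH:4]c1ccccc1F`. The fluorinated ring on N4 and the propyl chain on C5 carry no bond that changes in the drawing.

The step drawn here, read from left to right, is an uncatalysed transfer of two hydrogens from an alcohol to an imine.

The saddle point and the minima on both sides were optimised at B3LYP-D3(BJ)/def2-SVP. Every other level enters as a single point on those geometries. That leaves you two open questions. How high is the barrier of this one saddle point at each level? And how far does the number differ from one level to the next?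

From here on, unless the sentence names something else, read every energy as electronic energy at B3LYP-D3(BJ)/def2-SVP in the gas phase and every barrier as measured from the separated molecules. Start where the structures were found: the calculation gives a barrier of 14.3 kcal/mol at B3LYP-D3(BJ)/def2-SVP in the gas phase, in electronic energy, above the separated molecules. Now take the single points, one level at a time. What comes out of the first? The computed value is a barrier of 24.1 kcal/mol at B3LYP/6-31G(d)//B3LYP-D3(BJ)/def2-SVP in the gas phase, in electronic energy, above the separated molecules. And the second? Here you get a barrier of 22.3 kcal/mol at M06-2X/6-31G(d)//B3LYP-D3(BJ)/def2-SVP in the gas phase, in electronic energy, above the separated molecules. The third level brings its own basis set, and for it you read a barrier of 25.1 kcal/mol at ωB97M-V/def2-TZVP//B3LYP-D3(BJ)/def2-SVP in the gas phase, in electronic energy, above the separated molecules.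

Now turn to the two ends of the step. What is the reaction energy at each level? Again start with the level of the structures, which yields a -16.8 kcal/mol reaction energy at B3LYP-D3(BJ)/def2-SVP in the gas phase, in electronic energy, between the separate, relaxed molecules of the two sides. The first single point yields a -15.9 kcal/mol reaction energy at B3LYP/6-31G(d)//B3LYP-D3(BJ)/def2-SVP in the gas phase, in electronic energy, between the separate, relaxed molecules of the two sides. The second yields a -15.0 kcal/mol reaction energy at M06-2X/6-31G(d)//B3LYP-D3(BJ)/def2-SVP in the gas phase, in electronic energy, between the separate, relaxed molecules of the two sides. The third yields a -14.6 kcal/mol reaction energy at ωB97M-V/def2-TZVP//B3LYP-D3(BJ)/def2-SVP in the gas phase, in electronic energy, between the separate, relaxed molecules of the two sides.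

Back to the barrier, and to the shift at each level, taken in the same order. Going from B3LYP-D3(BJ)/def2-SVP to B3LYP/6-31G(d)//B3LYP-D3(BJ)/def2-SVP, in electronic energy in the gas phase, raises the barrier, counted from the separated molecules, by 9.8 kcal/mol. Next, going from B3LYP-D3(BJ)/def2-SVP to M06-2X/6-31G(d)//B3LYP-D3(BJ)/def2-SVP, in electronic energy in the gas phase, raises the barrier, counted from the separated molecules, by 8.0 kcal/mol. And finally, going from B3LYP-D3(BJ)/def2-SVP to ωB97M-V/def2-TZVP//B3LYP-D3(BJ)/def2-SVP, in electronic energy in the gas phase, raises the barrier, counted from the separated molecules, by 10.8 kcal/mol.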